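Which atoms make up the ring in which the bonds change, at the saddle point of `N#CC/[CH:5]=[S+:4]/[O-:3].FC(F)(F)[C:9]#[CH:6]>>N#CC[C@@H:5]1[S:4][O:3][CH:6]=[C:9]1C(F)(F)F`? The ring of reacting atoms holds five: C5, S4 and O3 from the sulfine, C6 and C9 from the alkyne.

As drawn, from left to right, this step is a 1,3-dipolar cycloaddition of a sulfine (a thiocarbonyl oxide) to an alkyne.

What does the sulfine bring to that ring? Its reacting chain runs C5, S4, O3. C5 is double-bonded to S4 and carries one hydrogen and a methylene group, and that methylene group bears the cyano group. S4 has a formal positive charge. O3, joined to S4 by a single bond, has a formal negative charge and is the terminal atom of the chain.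

What does the alkyne bring? C6 and C9 are joined by a triple bond. C6 is the terminal carbon and carries one hydrogen. C9 carries the trifluoromethyl group.

Which ends meet? As drawn, C5-C9 forms and O3-C6 forms. The carbon with the trifluoromethyl group is thereby bound to the carbon of the sulfine, and the carbon with the hydrogen is bound to the oxygen.

What becomes of the multiple bonds? C5-S4 drops to a single bond, and C9-C6 drops to a double bond. S4-O3 is drawn as a single bond on both sides of the arrow, and the formal charges on S4 and O3 are absent from the product.

What is new in the product? It is a neutral ring in which S4 and O3 stand side by side. C6 keeps its hydrogen, C9 keeps its trifluoromethyl group, and C5 is now a stereocentre.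

Both barriers count from the separated molecules, at B3LYP-D3(BJ)/def2-SVP, with geometries and harmonic frequencies of that level, as ideal gases at 298.15 K and 1 atm each; in this class two molecules meet at the saddle point.

From electronic to Gibbs free energy a barrier adds three changes: zero-point energy, thermal enthalpy, and entropy times minus the temperature.

A correction of +13.0 kcal/mol leads from 5.6 kcal/mol in electronic energy to 18.6 kcal/mol in free energy.

Two molecules become one unit at the saddle point, so free motion turns into vibration: the entropy term alone comes to +12.5 kcal/mol.

Over 615 counted reactions of the class: a median of +13.8 kcal/mol, +12.6 kcal/mol to +15.3 kcal/mol for four in five; here it lies inside that range.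

What to try on a further reaction of the class: add 13.8 kcal/mol, allow a margin of 1.5 kcal/mol; at least four cases in five stayed inside that.

For this reaction the sum is 19.4 kcal/mol, the computed barrier 18.6 kcal/mol: a gap of 0.8 kcal/mol, inside the margin.

How often such an estimate holds was counted on some computed cases of the class; for further cases it may hold less often.

A basis as small as def2-SVP describes oxidised sulfur poorly. This step's electronic barrier is better taken from ωB97M-V/def2-TZVP, which on the same geometries gives 16.4 kcal/mol.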